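The bonds I have to make and break are all in this drawing: `CC(C)[C:3]#[N+:2][O-:5].CO[C:1]#[CH:6]>>CO[c:1]1[c:3](C(C)C)[n:2][o:5][cH:6]1`. C3-C1 forms. O5-C6 forms. The drawing breaks no bond outright: every link on the left is still there on the right.

Now I check what each atom carries. C3 bears the isopropyl group and is triply bonded to N2. N2 carries the formal positive charge, and O5 carries the formal negative charge. C1 bears the methoxy group and is triply bonded to C6. C6 bears the hydrogen. On the right, C1, C3, N2, O5 and C6 make a five-membered ring, and the formal charges are gone. C3-N2 and C1-C6 are triple bonds on the left and ring bonds on the right. That gives me the step's name. The step drawn here, read from left to right, is a 1,3-dipolar cycloaddition of a nitrile oxide to an alkyne.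

At the saddle point the reacting atoms form a ring of five atoms. I fix where that structure comes from. The saddle point and the minima on both sides were optimised at B3LYP-D3(BJ)/def2-SVP. The other two levels, B3LYP/6-31G(d) and ωB97X-D/def2-SVP, are single points on those geometries.

Three questions are open for me. How high is this saddle point above the two molecules? How far does that number differ from level to level? What does the reaction energy come to at each level?

The setting, unless another is named: electronic energy, B3LYP-D3(BJ)/def2-SVP, the gas phase; a barrier is measured from the separated molecules.

I take the shifts one at a time, starting from the geometry's own level. Going from B3LYP-D3(BJ)/def2-SVP to B3LYP/6-31G(d)//B3LYP-D3(BJ)/def2-SVP, in electronic energy in the gas phase, raises the barrier, counted from the separated molecules, by 4.3 kcal/mol. I move on to the second single point. Going from B3LYP-D3(BJ)/def2-SVP to ωB97X-D/def2-SVP//B3LYP-D3(BJ)/def2-SVP, in electronic energy in the gas phase, raises the barrier, counted from the separated molecules, by 4.0 kcal/mol.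

With both shifts written down, I turn to the barriers themselves. On the geometries optimised at B3LYP-D3(BJ)/def2-SVP, the saddle point's and those of the minima on both sides, the barrier in electronic energy above the separated molecules in the gas phase comes to 9.8 kcal/mol at B3LYP-D3(BJ)/def2-SVP, 14.1 kcal/mol at B3LYP/6-31G(d) and 13.8 kcal/mol at ωB97X-D/def2-SVP.

Now the two sides of the step, each molecule separate and relaxed. I begin with a reaction energy between the separate, relaxed molecules of the two sides, in electronic energy at B3LYP-D3(BJ)/def2-SVP in the gas phase that comes to -85.3 kcal/mol. Next I write down a reaction energy between the separate, relaxed molecules of the two sides, in electronic energy at B3LYP/6-31G(d)//B3LYP-D3(BJ)/def2-SVP in the gas phase that comes to -82.9 kcal/mol. I finish with a reaction energy between the separate, relaxed molecules of the two sides, in electronic energy at ωB97X-D/def2-SVP//B3LYP-D3(BJ)/def2-SVP in the gas phase that comes to -90.6 kcal/mol.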